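Notes to self on one swapped group, reading the drawings before anything else. In `c1ccc([C:9]#[N+:3][CH2-:4])cc1` a phenyl group sits directly on C9, the carbon at the end of the triple bond to N3. N3 carries the formal plus charge and links C9 to C4, a methylene end with the formal minus charge. In `[CH:9]#[N+:3][CH2-:4]` the atoms are in the same order, and C9 carries a hydrogen in place of the phenyl group. That is the one change. Both members share the partner `N#CC[N:6]=[CH2:8]`, where C8 is the methylene end of the double bond to N6, and N6 also carries a chain that ends in the cyano group.

The step, drawn for the phenyl member, is `c1ccc([C:9]#[N+:3][CH2-:4])cc1.N#CC[N:6]=[CH2:8]>>N#CC[N:6]1[CH2:4][N:3]=[C:9](c2ccccc2)[CH2:8]1`. C9-C8 forms, C4-N6 forms, C9-N3 drops from a triple to a double bond, and C8-N6 drops to a single bond. The cyano chain stays as drawn on N6. The product `N#CCN1CN=C(c2ccccc2)C1` has a five-membered ring. So the varied group stands on an atom that gains a bond, and that atom stays in the ring with the group still attached.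

Open questions for me: what does trading hydrogen for phenyl on C9 do to the barrier? Which forming bond shows a difference at the transition state, the one on C9 itself or the one at the other end of the molecule?

Ground rules for the energies: what follows is electronic energy at ωB97M-V/def2-TZVP on geometries from B3LYP-D3(BJ)/def2-SVP in the gas phase wherever nothing else is named, with each barrier counted from the separated molecules. On the barrier itself, from the hydrogen member to the phenyl member the barrier in electronic energy above the separated molecules at ωB97M-V/def2-TZVP//B3LYP-D3(BJ)/def2-SVP in the gas phase goes down by 1.7 kcal/mol, from 3.0 kcal/mol to 1.3 kcal/mol.

Now the two transition states, beginning with C9-C8, the bond on the changed carbon. The hydrogen member has 2.20 Å for C9-C8 and 2.51 Å for C4-N6 at the transition state of the hydrogen member, and the phenyl member has 2.22 Å for C9-C8 and 2.57 Å for C4-N6 at the transition state of the phenyl member. A definition for the comparison coming up: by bond order is meant the Wiberg bond order in the IAO basis, at B3LYP-D3(BJ)/def2-SVP. Side by side, the two members are about the same in the C9-C8 distance, the mean share of their change in bond order that the two forming bonds have made and the synchronicity, all at the transition state.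

Then C4-N6. C4 stands two bonds away from C9, and N6 belongs to the partner. How does this distance compare between the members? C4-N6 at the transition state of the hydrogen member, 2.51 Å, is shorter than that bond at the transition state of the phenyl member, 2.57 Å.

Where on the path do the two saddle points sit? The transition state is early in both members.

For the end of the step, the reaction energy in electronic energy between the separate, relaxed molecules of the two sides at ωB97M-V/def2-TZVP//B3LYP-D3(BJ)/def2-SVP in the gas phase for the phenyl member, -70.9 kcal/mol, is lower than that for the hydrogen member, -68.6 kcal/mol.

One more pair of barriers to keep beside the first: the barrier in electronic energy above the separated molecules at B3LYP-D3(BJ)/def2-SVP in the gas phase for the phenyl member, -2.1 kcal/mol, is lower than that for the hydrogen member, 0.2 kcal/mol.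

Does the C4-N6 distance at the transition state go along with the barrier here?

In this pair the lower barrier in electronic energy above the separated molecules at ωB97M-V/def2-TZVP//B3LYP-D3(BJ)/def2-SVP in the gas phase goes with the longer C4-N6 distance at the transition state.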